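Notes to self on one saddle point and the many numbers called its barrier. The drawing comes first: `CC(=O)O[c:5]1nc[cH:3][n:9][n:6]1.c1cncc([C:7]#[CH:1])c1>>CC(=O)O[c:5]1nc[cH:3][cH:1][c:7]1-c1cccnc1.[N:9]#[N:6]`. The left-hand molecule is a six-membered ring holding three nitrogens. Its acetoxy group sits on C5, which is bonded to N6 and to the third ring nitrogen. C3 carries a hydrogen and is bonded to N9. On the alkyne, C7 carries the pyridine ring and C1 carries a hydrogen. Two bonds form, C5-C7 and C3-C1. Two break, C5-N6 and N9-C3. N6 and N9 leave as dinitrogen, and the new ring has the acetoxy group and the pyridine ring on neighbouring carbons.

As drawn, from left to right, this step is a Diels-Alder reaction of a triazine or pyridazine with an alkyne in which dinitrogen leaves in the same kinetic step. From the saddle point the path followed at this level leads down to the aromatic ring and dinitrogen and passes the bicyclic adduct's geometry without stopping at a minimum.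

How high is the saddle point? And how far does that number move with the kind of energy, the method and the medium?

For these notes, the setting, unless another is named: electronic energy, ωB97M-V/def2-TZVP//B3LYP-D3(BJ)/def2-SVP, the gas phase, with a barrier measured from the separated molecules. The step has a barrier that comes to 23.8 kcal/mol in electronic energy above the separated molecules at ωB97M-V/def2-TZVP//B3LYP-D3(BJ)/def2-SVP in the gas phase.

Kinds of energy, then, one at a time. Zero-point energy is the vibrational energy that a molecule holds even in its lowest vibrational state. Including it, the step shows a barrier that comes to 24.4 kcal/mol in electronic energy with zero-point energy above the separated molecules at ωB97M-V/def2-TZVP//B3LYP-D3(BJ)/def2-SVP in the gas phase. The barrier, counted from the separated molecules, moves by 0.6 kcal/mol when electronic energy with zero-point energy takes the place of electronic energy at B3LYP-D3(BJ)/def2-SVP in the gas phase: the two values count as about the same.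

Enthalpy is the next kind, and here the step shows a barrier that comes to 23.9 kcal/mol in enthalpy above the separated molecules at ωB97M-V/def2-TZVP//B3LYP-D3(BJ)/def2-SVP in the gas phase. The barrier, counted from the separated molecules, moves by 0.1 kcal/mol when enthalpy takes the place of electronic energy at B3LYP-D3(BJ)/def2-SVP in the gas phase: the two values count as about the same.

What about free energy? The harmonic treatment gives the step a barrier that comes to 38.5 kcal/mol in free energy (harmonic, 1 atm) above the separated molecules at ωB97M-V/def2-TZVP//B3LYP-D3(BJ)/def2-SVP in the gas phase. The barrier, counted from the separated molecules, rises by 14.7 kcal/mol when free energy (harmonic, 1 atm) takes the place of electronic energy at B3LYP-D3(BJ)/def2-SVP in the gas phase. Switching the standard state, the step has a barrier that comes to 36.6 kcal/mol in free energy (harmonic, 1 M) above the separated molecules at ωB97M-V/def2-TZVP//B3LYP-D3(BJ)/def2-SVP in the gas phase. The barrier, counted from the separated molecules, rises by 12.8 kcal/mol when free energy (harmonic, 1 M) takes the place of electronic energy at B3LYP-D3(BJ)/def2-SVP in the gas phase.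

Now the low modes. Their treatment gives a barrier that comes to 39.0 kcal/mol in free energy (low modes after Grimme, 1 atm) above the separated molecules at ωB97M-V/def2-TZVP//B3LYP-D3(BJ)/def2-SVP in the gas phase. The barrier, counted from the separated molecules, rises by 15.2 kcal/mol when free energy (low modes after Grimme, 1 atm) takes the place of electronic energy at B3LYP-D3(BJ)/def2-SVP in the gas phase. With the standard state switched again, the step has a barrier that comes to 37.1 kcal/mol in free energy (low modes after Grimme, 1 M) above the separated molecules at ωB97M-V/def2-TZVP//B3LYP-D3(BJ)/def2-SVP in the gas phase. The barrier, counted from the separated molecules, rises by 13.3 kcal/mol when free energy (low modes after Grimme, 1 M) takes the place of electronic energy at B3LYP-D3(BJ)/def2-SVP in the gas phase.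

What do other methods give on the same geometries? Back to bare electronic energy for this: the barrier in electronic energy above the separated molecules in the gas phase, always with the saddle point and the minima on both sides as optimised at B3LYP-D3(BJ)/def2-SVP, comes to 17.3 kcal/mol at B3LYP-D3(BJ)/def2-SVP, 23.9 kcal/mol at M06-2X/def2-TZVP, 21.6 kcal/mol at ωB97X-D/def2-SVP and 23.8 kcal/mol at ωB97M-V/def2-TZVP. Two shifts are worth keeping. With B3LYP-D3(BJ)/def2-SVP as the reference, M06-2X/def2-TZVP//B3LYP-D3(BJ)/def2-SVP gives a barrier, counted from the separated molecules, that is 6.6 kcal/mol higher, in electronic energy in the gas phase. With B3LYP-D3(BJ)/def2-SVP as the reference, ωB97X-D/def2-SVP//B3LYP-D3(BJ)/def2-SVP gives a barrier, counted from the separated molecules, that is 4.3 kcal/mol higher, in electronic energy in the gas phase.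

Last, the continuum solvents, two models for each of two solvents. For the first solvent, the barrier, counted from the separated molecules, rises by 1.1 kcal/mol on the way from the gas phase into a conductor-like polarizable continuum model of acetonitrile, at B3LYP-D3(BJ)/def2-SVP, in electronic energy. In its second model, the barrier, counted from the separated molecules, rises by 1.6 kcal/mol on the way from the gas phase into the SMD (solvation model based on density) continuum model of acetonitrile, at B3LYP-D3(BJ)/def2-SVP, in electronic energy. For the other solvent, the barrier, counted from the separated molecules, moves by 0.7 kcal/mol on the way from the gas phase into a conductor-like polarizable continuum model of toluene, at B3LYP-D3(BJ)/def2-SVP, in electronic energy: the two values count as about the same. In its second model, the barrier, counted from the separated molecules, rises by 1.9 kcal/mol on the way from the gas phase into the SMD (solvation model based on density) continuum model of toluene, at B3LYP-D3(BJ)/def2-SVP, in electronic energy.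

Where does the step lead?

The step has a -93.6 kcal/mol reaction energy in electronic energy between the minima at the two ends of the path at B3LYP-D3(BJ)/def2-SVP in the gas phase. The path shows a -97.8 kcal/mol reaction energy in electronic energy between the minima at the two ends of the path at ωB97M-V/def2-TZVP//B3LYP-D3(BJ)/def2-SVP in the gas phase.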